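The step as drawn: `C/[N+:4]([CH2-:5])=[CH:9]\C#N.CC(C)(C)[CH:7]=[CH2:3]>>CC(C)(C)[C@H:7]1[CH2:5][N:4](C)[C@H:9](C#N)[CH2:3]1`. Reading off the reacting atoms in the ylide: N4 carries the formal plus charge and a methyl group, and C5, bonded to it, is a bare methylene end with the formal minus charge. C9 is drawn doubly bonded to N4 and has one hydrogen and a cyano group, attached through the cyano carbon. The two carbon ends of the stretch C5, N4, C9 are therefore different: C5 has two hydrogens and nothing else, while C9 has the cyano group. In the alkene, C3 and C7 are joined by the double bond. C7 has one hydrogen and a tert-butyl group, attached through its quaternary carbon, and C3 is a terminal methylene with two hydrogens. As drawn, from left to right, this step is a 1,3-dipolar cycloaddition of an azomethine ylide to an alkene.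

Now the account of the bonds. Two new carbon-carbon bonds form: C9-C3 and C5-C7. Note the pairing: the cyano-bearing C9 joins the unsubstituted C3, and the unsubstituted C5 joins the tert-butyl-bearing C7. Each new bond therefore links a carbon with a group on it to a carbon with none. C3-C7 drops to a single bond, and so does N4-C9. C5-N4 is drawn single on both sides. No bond breaks outright.

The product is `C[N:4]1[CH2:5][C@H:7](C(C)(C)C)[CH2:3][C@H:9]1C#N`, a saturated five-membered ring of four carbons and one nitrogen, a pyrrolidine. Walking round it: N4, C5, C7, C3, C9, and back to N4. N4 is now a neutral ring nitrogen that still has its methyl group, and neither formal charge of the ylide remains. C9 keeps the cyano group and C7 keeps the tert-butyl group, with C3 as the one methylene between them. C5 is the methylene between N4 and C7. C7 and C9 each have one hydrogen left, and the product is drawn with a defined configuration at both. The transition state of this path is the exo one.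

Counted from the complex of the two partners, the energies are electronic, at B3LYP-D3(BJ)/def2-SVP in the gas phase; how far a bond has come is measured by the share made of its change in Wiberg bond order from end to end of the path. This step's barrier is 7.8 kcal/mol and its reaction energy -45.5 kcal/mol. The saddle point has C9-C3 at 2.43 Å (bond order 0.26) and C5-C7 at 2.38 Å (bond order 0.29). There the two forming bonds have come 28% of their way on the mean; in its class, 258 steps computed alike, the median is 27% and eight of ten lie between 20% and 30%: this step lies inside that span. Up to a reaction energy of -43.0 kcal/mol, their median, these steps make up the more downhill half, with saddle points at a median of 26%; the other half at 27%: within a point of each other: in this class the two halves do not part; this step is of the more downhill half. From class to class: of the 87 classes computed alike, the third whose median reaction energies are the most downhill (-107.9 kcal/mol to -31.5 kcal/mol) has its classes' saddle points at a median of 27%, the middle third 39%, the third at the uphill end (-9.5 kcal/mol to +39.7 kcal/mol) 51%; this step's class, at -43.0 kcal/mol, is of the first third; for related steps textbooks know this direction, the more downhill the earlier the saddle point, as the Hammond postulate. Within 7 points of the median of this step's class: there lie eight of ten or more of its steps, and so much a next step of the class has to allow for. For steps of this kind the more reliable ωB97M-V/def2-TZVP puts the reaction energy about 9 kcal/mol lower than B3LYP-D3(BJ)/def2-SVP does, which would make it about -54 kcal/mol for this step. At ωB97M-V/def2-TZVP the median reaction energy for this step's class would be about -52 kcal/mol in place of -43.0 kcal/mol.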